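Two cyano groups and a pyridine ring stand on carbons next to the reacting atoms in `N#C[C:4]1=[C:10](C#N)[C@@H:6]2[CH2:7][CH2:1][C@H:9]1[CH:2]=[C:5]2c1cccnc1>>N#C[c:4]1[c:10](C#N)[cH:6][c:5](-c2cccnc2)[cH:2][cH:9]1.[CH2:7]=[CH2:1]`. The step drawn here, read from left to right, is a retro-Diels-Alder loss of an alkene from a bicyclooctadiene to an arene.

What is the molecule on the left? It is a single bicyclic molecule with C6 and C9 as its bridgeheads, each bearing one hydrogen. Three bridges join these two carbons. One runs from C6 through C10 and C4 to C9, with a double bond between C10 and C4. A second runs from C6 through C5 and C2 to C9, with a double bond between C5 and C2. The third runs from C6 through C7 and C1 to C9, and both of its carbons are methylene groups.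

What do the unsaturated bridges carry? C10 and C4 each bear a cyano group. C5 bears the pyridine ring, joined through the ring carbon next but one to the pyridine nitrogen, and C2 bears one hydrogen.

What stands on the right? There are two molecules: the arene `N#C[c:4]1[cH:9][cH:2][c:5](-c2cccnc2)[cH:6][c:10]1C#N` and ethene `[CH2:7]=[CH2:1]`. The arene ring runs through C4, C10, C6, C5, C2 and C9, and the ethene is made of C7 and C1.

Which bonds are gone, and which are new? Two bonds break: C6-C7 and C9-C1. No pair of atoms that is unconnected on the left is bonded on the right. C1-C7 rises to a double bond. In the ring, C6-C10, C6-C5, C4-C9 and C9-C2 are drawn single on the left, C10-C4 and C2-C5 are drawn double there, and all six are arene ring bonds on the right.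

The two levels differ in how the energy is computed, not in the structures: the geometries are those of B3LYP-D3(BJ)/def2-SVP; each reaction energy is taken between the separate, relaxed molecules of the two sides; the comparison is of electronic energies in the gas phase. At B3LYP-D3(BJ)/def2-SVP this step's reaction energy is 4.8 kcal/mol; at B3LYP-D3(BJ)/def2-TZVP it is -1.4 kcal/mol: the reaction energy shifts by -6.2 kcal/mol; the two levels give the reaction energy opposite signs. In this class, with 149 steps counted, the median shift is -6.1 kcal/mol, with eight of ten between -6.6 kcal/mol and -5.8 kcal/mol; among those counted, this step lies inside that span. For a further step of this class, take 6.1 kcal/mol off its reaction energy at B3LYP-D3(BJ)/def2-SVP to estimate the one at B3LYP-D3(BJ)/def2-TZVP, with a margin of 0.5 kcal/mol, as far as that span reaches from the median; what the margin covers is the shift's spread among the counted steps, not the error of either level. This step by the rule: 4.8 kcal/mol less 6.1 kcal/mol comes to -1.3 kcal/mol, against -1.4 kcal/mol at B3LYP-D3(BJ)/def2-TZVP, a gap of 0.1 kcal/mol, inside the margin. On the same geometries the more reliable ωB97M-V/def2-TZVP gives this step a reaction energy of +7.1 kcal/mol. In electronic energy the step is therefore uphill, not downhill.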